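`[CH:8]#[N+:1][O-:9].c1coc([CH:3]=[O:4])n1>>c1coc([C@H:3]2[O:9][N:1]=[CH:8][O:4]2)n1`

`Br[C:8]#[N+:1][O-:9].c1coc([CH:3]=[O:4])n1>>Br[C:8]1=[N:1][O:9][C@H:3](c2ncco2)[O:4]1`

The two reactions drawn here belong to one class: read from left to right, each is a 1,3-dipolar cycloaddition of a nitrile oxide to a carbonyl group.

Same in both members: the aldehyde partner, a five-membered oxazole ring with a formyl group on the ring carbon between the ring nitrogen and the ring oxygen. C3 is the formyl carbon and O4 the formyl oxygen. The nitrile oxide has the same core in both members as well: C8 is triple-bonded to N1, which carries the positive formal charge, and N1 is single-bonded to O9, which carries the negative one. Two bonds form, C8-O4 and O9-C3. C8-N1 drops to a double bond and O4-C3 drops to a single bond, and no bond breaks outright. None of the oxazole ring's atoms is labelled as reacting. The one group that differs stands on C8: hydrogen in the hydrogen member, bromine in the bromo member. It sits directly on a reacting atom, one that gains a bond to O4. Each product is a neutral five-membered ring, running C3, O9, N1, C8, O4, with no formal charges left. C3 bears its hydrogen, the oxazole ring and the two ring oxygens, and is drawn as a single stereocentre.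

Either member's barrier starts from the separated molecules; one set of geometries, from the gas phase, serves both media; at 1.0 kcal/mol or less a gap counts as too close to call; electronic energy and the level B3LYP-D3(BJ)/def2-SVP hold for every barrier here.

In the gas phase one finds a barrier of 12.4 kcal/mol for the hydrogen member and of 8.7 kcal/mol for the bromo member; the gap is 3.7 kcal/mol, and the lower barrier is the bromo member's.

In a conductor-like polarizable continuum model of toluene the barrier is 13.6 kcal/mol for the hydrogen member and 10.1 kcal/mol for the bromo member; the gap is 3.5 kcal/mol, and the lower barrier is the bromo member's.

Set against the gas phase, the conductor-like model of toluene moves the hydrogen member's barrier by +1.2 kcal/mol and the bromo member's by +1.4 kcal/mol: the gap (the bromo member's barrier less the hydrogen member's) goes from -3.7 kcal/mol to -3.5 kcal/mol and so moves by 0.2 kcal/mol.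

With 38 pairs of 39 reactions of this class counted, a barrier's move has a median size of 1.4 kcal/mol, a gap's move one of 0.2 kcal/mol, and eight of ten gaps move by no more than 0.3 kcal/mol; the order that is called in the gas phase, in 33 pairs, stands in the conductor-like model of toluene in 32, is turned round in none and is too close to call in 1; the count holds this pair too.

With a further pair of the class in view, the gap in the conductor-like model of toluene is estimated as the gap in the gas phase, plus or minus 0.3 kcal/mol in eight cases of ten; a barrier by itself moves by 1.4 kcal/mol in the median, at least twice as far as a gap (0.2 kcal/mol); none of these numbers says how accurate the continuum model is.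

This pair's gap moves by 0.2 kcal/mol, within the 0.3 kcal/mol that eight of ten keep; the bromo member has the lower barrier in the gas phase and in the conductor-like model of toluene alike: the order holds.

How often such an estimate holds was counted on some computed cases of the class; for further cases it may hold less often.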